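`F[C:4]1=[CH:6][CH:2]=[CH:8][C@H:5]1[SiH3:3]`

The question: what does changing the group on C4 from fluoro to 4-fluorophenyl do to the barrier of the silyl shift from C5 to C4 in `F[C:4]1=[CH:6][CH:2]=[CH:8][C@H:5]1[SiH3:3]` and `Fc1ccc(C2=CC=C[C@@H]2[SiH3])cc1`?

Both reactants are five-membered rings. In each, the silyl group sits on the saturated carbon C5, and the neighbouring diene carbon C4 carries the varied group. That group stands directly on an atom that gains a bond: Si3-C4 forms and Si3-C5 breaks in the same step. In the ring, C5-C8 rises to a double bond and C6-C2 rises to a double bond, while C4-C6 drops to a single bond and C2-C8 drops to a single bond. In the product, C4 is saturated and bears silicon as well as the varied group.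

The forecaster reasoned that fluorine would be poorly placed on a diene carbon and, mistakenly, that it would form a stronger carbon-fluorine bond on the saturated carbon of the product; that bond is in fact stronger on a vinylic carbon. The forecaster thought that silicon and fluorine on one carbon would also stabilise each other, which is probably mistaken, as that pairing tends, if anything, to be destabilising. The forecaster reasoned that the aryl group would be conjugated with the diene in the reactant and would lose that conjugation when C4 became saturated. The forecaster concluded that the fluoro member would have the lower barrier, and it guessed the size of the gap.

Barriers are counted from the reactant at its lowest located minimum; unless something else is named they are given in electronic energy, in the gas phase, at ωB97M-V/def2-TZVP//B3LYP-D3(BJ)/def2-SVP. On the direction of the effect, the blind forecast that the fluoro member would have the lower barrier does not hold: the barrier in electronic energy above the reactant at its lowest located minimum at ωB97M-V/def2-TZVP//B3LYP-D3(BJ)/def2-SVP in the gas phase for the fluoro member, 18.2 kcal/mol, is higher than that for the 4-fluorophenyl member, 14.5 kcal/mol. The blind forecast of 3.0 kcal/mol for the gap by which the fluoro member would lie below the other, both barriers taken in electronic energy above the reactant at its lowest located minimum at ωB97M-V/def2-TZVP//B3LYP-D3(BJ)/def2-SVP in the gas phase, came out 6.7 kcal/mol too large. From one member to the other, the barrier in electronic energy above the reactant at its lowest located minimum at ωB97M-V/def2-TZVP//B3LYP-D3(BJ)/def2-SVP in the gas phase of the 4-fluorophenyl member lies 3.7 kcal/mol below that of the fluoro member.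

Next come the transition states. The varied group stands on C4, and the bonds to ask about are Si3-C4, then Si3-C5, along with the charges on Si3 and C5. For these quantities, charges are IAO charges and bond orders are Wiberg bond orders in the IAO basis, at B3LYP-D3(BJ)/def2-SVP. The two members are about the same in the share of its change in bond order that Si3-C4 has made, the share of its change in bond order that Si3-C5 has made, the charge on Si3 and the charge on C5, all at the transition state. In the calculation, the transition state is central in both members.

The atom that carries the change remains to be looked at. At that atom, the charge on C4 at the transition state of the fluoro member, 0.18 e, is more positive than that at the transition state of the 4-fluorophenyl member, -0.10 e.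

Then there is the end of the step, where the reaction energy in electronic energy between the separate, relaxed molecules of the two sides at ωB97M-V/def2-TZVP//B3LYP-D3(BJ)/def2-SVP in the gas phase for the fluoro member, 8.4 kcal/mol, is higher than that for the 4-fluorophenyl member, 5.5 kcal/mol. Last comes the method of the geometries, where the barrier in electronic energy above the reactant at its lowest located minimum at B3LYP-D3(BJ)/def2-SVP in the gas phase for the 4-fluorophenyl member, 17.1 kcal/mol, is lower than that for the fluoro member, 19.8 kcal/mol.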